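`C=[C:1]([O:7]C)[C:8](=O)[O:9]O`

C1 carries a methylene end through its double bond and a methoxy group through O7, and its neighbour C8 is a carbonyl carbon that carries a peroxy group through O9. The step as drawn is `C=[C:1]([O:7]C)[C:8](=O)[O:9]O>>C=[C:1]([O:9]O)[C:8](=O)[O:7]C`. The bonds C8-O7 and C1-O9 form. The bonds C8-O9 and C1-O7 break. The methoxy group thus moves from C1 to C8, and the peroxy group moves from C8 to C1. At the transition state the reacting atoms form a ring of four atoms, made up of C1, O7, C8 and O9.

The forecaster reasoned that a four-centre exchange of this kind would be costly. It reasoned that the ring would force both oxygens into poor overlap with the carbons they move to. The forecaster concluded that the barrier would rest mainly on that ring. The forecaster judged that O9 would be the better leaving group and the better nucleophile toward C1. It expected C8-O9 to loosen and C1-O9 to form first, and it expected C1-O7 to rupture only then. The single transition state should then sit midway between reactant and product, and the path should run in two stages through it.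

In what follows, energies are given in electronic energy at B3LYP-D3(BJ)/def2-SVP in the gas phase, unless something else is named, and a barrier is counted from the minimum at the reactant end of the path. Throughout, the charges are IAO charges and the bond orders are of Wiberg's kind, in the IAO basis. Attention goes to O7 and its two bonds: at 25% of the stretch of the path in which the bonds change the electronic energy at B3LYP-D3(BJ)/def2-SVP in the gas phase is 85.2 kcal/mol above the minimum at the reactant end of the path, with C8-O7 at 1.65 Å (bond order 0.47), C1-O9 at 2.32 Å (0.03), C8-O9 at 1.39 Å (0.94), C1-O7 at 1.89 Å (0.60).

Where on the path does the transition state lie? The transition state comes at 42% of the stretch of the path in which the bonds change. The blind forecast that the transition state would be central holds: judged by how far the bond changes have come at the transition state, 47% on average (under 40% early, over 60% late), the transition state is central; the per cent of the stretch says where it lies on the way, which is another measure.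

The height of the saddle point comes out as a 94.6 kcal/mol barrier in electronic energy above the minimum at the reactant end of the path at ωB97M-V/def2-TZVP//B3LYP-D3(BJ)/def2-SVP in the gas phase, beside a 92.7 kcal/mol barrier in electronic energy above the minimum at the reactant end of the path at B3LYP-D3(BJ)/def2-SVP in the gas phase. The blind forecast of 58.0 kcal/mol for the barrier in electronic energy above the minimum at the reactant end of the path at B3LYP-D3(BJ)/def2-SVP in the gas phase lies 34.7 kcal/mol under the calculated value.

Do the bonds change together or one after the other? The blind forecast that the path would run in two stages does not hold: along the path the bonds change in one stage. On the sequence, the forecast that C8-O9 would change before C1-O7 along the path does not hold: along the path C8-O9 lags behind C1-O7. C1-O7 is half changed at 29% of the stretch of the path in which the bonds change, and C8-O9 is half changed at 59% of that stretch.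

Attention then moves to O9 and the bonds C1-O9 and C8-O9: at 75% of the stretch of the path in which the bonds change the electronic energy at B3LYP-D3(BJ)/def2-SVP in the gas phase is 76.2 kcal/mol above the minimum at the reactant end of the path, with C8-O7 at 1.35 Å (bond order 1.03), C1-O9 at 2.00 Å (0.59), C8-O9 at 1.88 Å (0.26), C1-O7 at 2.31 Å (0.02). At 75% of that stretch the path is not yet at its end: the energy there lies 80.9 kcal/mol above the minimum at the product end of the path. The step has a reaction energy of -4.7 kcal/mol in electronic energy between the minima at the two ends of the path at B3LYP-D3(BJ)/def2-SVP in the gas phase.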